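Which bonds does the step `C/[N:3]=[C:8](C)/[CH:1]=[CH:5]\[O:9][SiH:2](C)C>>C[N:3](/[C:8](C)=[CH:1]\[CH:5]=[O:9])[SiH:2](C)C` make and break, and what is each molecule on its two sides?

The bond N3-Si2 has to be made and the bond O9-Si2 has to be broken. The step drawn here, read from left to right, is a 1,5-shift of a silyl group from oxygen to nitrogen. Both of these bonds belong to one silicon atom, Si2, which carries one hydrogen and two methyl groups. The atoms that link the two ends of the step form the open chain O9, C5, C1, C8, N3, and neither side of the reaction holds a ring.

The reactant is a silyl enol ether at one end of that chain and an imine at the other. Si2 is bonded to O9, O9 stands on C5, and C5 is double-bonded to C1. N3 is double-bonded to C8, and N3 and C8 each carry a methyl group. C1 and C5 each carry one hydrogen.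

The product is a silyl enamine with an aldehyde at the other end of the chain. N3 is now an amine nitrogen with three single bonds, and O9 is the aldehyde oxygen, with its bond to silicon gone. Along the chain, N3-C8 drops to a single bond, C8-C1 rises to a double bond, C1-C5 drops to a single bond and C5-O9 rises to a double bond. Neither molecule carries a formal charge, and each side of the arrow holds one molecule.

Both reaction energies are differences between the reactant and the product, each at its lowest located minimum, product side less reactant side; energies, geometries and harmonic frequencies alike come from B3LYP-D3(BJ)/def2-SVP, gas phase; in this class one molecule becomes another; 298.15 K, every species an ideal gas at 1 atm. In electronic energy the reaction energy is 2.0 kcal/mol, in free energy 3.8 kcal/mol: this step's correction comes to +1.8 kcal/mol. +1.4 kcal/mol is the entropy term by itself: with the count of molecules unchanged, translation carries over and rotation nearly so; beside the entropy term stands +0.4 kcal/mol of zero-point energy and thermal enthalpy. Over all 14,077 computed steps in which one molecule becomes another, whatever their class, none larger than 26 non-hydrogen atoms, the correction has a median of 0.0 kcal/mol, and four in five lie between -1.7 kcal/mol and +2.8 kcal/mol; for a step whose class is not counted, that gives: the electronic reaction energy as it stands, margin 2.8 kcal/mol. For the 66 steps counted in this class alone the correction has a median of +1.4 kcal/mol and spans +0.3 kcal/mol to +2.5 kcal/mol in four cases of five; this step's own correction lies inside that range. With the class known, add 1.4 kcal/mol to a further step's electronic reaction energy to get the one in free energy, with a margin of 1.1 kcal/mol (how far that range reaches from its median); what the margin covers is the correction's spread, not the error of a reaction energy. On this step the coarser rule adds nothing: 2.0 kcal/mol against 3.8 kcal/mol computed, 1.8 kcal/mol apart, inside the coarser rule's margin of 2.8 kcal/mol. The class's rule yields 2.0 kcal/mol plus 1.4 kcal/mol, that is 3.4 kcal/mol, and leaves 0.4 kcal/mol to the computed 3.8 kcal/mol: inside the class's margin of 1.1 kcal/mol; on this step the class's rule is the closer of the two.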